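Bonds come first, and the drawing fixes them: `CC(C)(c1cc(/N=C/c2cccnc2)c(C)[c:5]c1OC[CH:2]=[CH2:9])C>>[CH2:9]1[c:5]2c(OC[CH:2]1)c(C(C)(C)C)cc(/N=C/c1cccnc1)c2C`. C9-C5 forms. C9-C2 drops to a single bond. In kind, the step is a closure of a six-membered ring by an aryl radical on an allyl group.

Now I read the atoms around those bonds. C5 is the radical carbon of the benzene ring, and it carries no hydrogen. One ring neighbour of C5 holds the oxygen of the allyl group. The other ring neighbour of C5 holds a methyl group. C9 is the terminal alkene carbon, with two hydrogens. C2 is the inner alkene carbon, bonded to the methylene next to oxygen. The tert-butyl group stands on the ring carbon beside the oxygen-bearing one. The imine arm with its pyridine ring stands on the ring carbon beside the methyl-bearing one. In the product, C9 is bonded to both C5 and C2, and C2 is the radical carbon.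

Two questions are open. How far apart are C9 and C5 at the saddle? How much has the alkene bond stretched there?

I need a reference for the alkene, and the computation yields C9-C2 at 1.32 Å at the path's start. The saddle-point geometry has C9-C5 at 2.31 Å at the saddle point, beside C9-C2 of length 1.34 Å in the transition structure. The product geometry has a C9-C5 distance of 1.51 Å at the path's end, beside C9-C2 at 1.48 Å at the product end of the path.

Energies are next, and I fix their terms: energies are gas-phase electronic energy, measured from the starting minimum. The coordinates and energies were computed with the neural network potential OrbMol v2.

How high does the step stand? I get a barrier that comes to 8.0 kcal/mol. Where does the step finish? I write down a -36.8 kcal/mol reaction energy between the path's two minima. The path was followed from a single starting conformer. The potential imitates ωB97M-V in def2-TZVPD.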